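Notes to self on what "the barrier" means for this step. Reading the structures first: `[CH:2]#[N+:4][CH2-:3].CCOC(=O)C[C:1]#[CH:9]>>CCOC(=O)C[C:1]1=[CH:9][CH2:3][N:4]=[CH:2]1`. In the first partner, C2 is a terminal carbon with one hydrogen, triple-bonded to the positively charged N4. C3 is a methylene end on the other side of N4, and it bears the formal negative charge. In the second partner, C9 is the terminal alkyne carbon with its one hydrogen. C1 carries a methylene group, and that methylene leads on to the ester group. Two bonds form, C2-C1 and C3-C9. C1-C9 and C2-N4 are each drawn triple on the left and double on the right. The drawn product holds a five-membered ring of four carbons and one nitrogen.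

As drawn, from left to right, this step is a 1,3-dipolar cycloaddition of a nitrile ylide to an alkyne.

Which number do I write down when someone asks for the barrier of this one saddle point? From which starting point is it counted, and how far does it move between levels on the same geometries?

Convention first: unless something else is named, barriers are counted from the separated molecules and given in electronic energy, in the gas phase, at ωB97M-V/def2-TZVP//B3LYP-D3(BJ)/def2-SVP. On that footing the calculation gives a barrier of 7.1 kcal/mol at ωB97M-V/def2-TZVP//B3LYP-D3(BJ)/def2-SVP in the gas phase, in electronic energy, above the separated molecules.

Now the starting point. The two partners also form a complex, and that minimum at the reactant end of the path is a zero of its own. The same saddle point carries a barrier of 12.4 kcal/mol at ωB97M-V/def2-TZVP//B3LYP-D3(BJ)/def2-SVP in the gas phase, in electronic energy, above the complex of the two partners. How far apart do the two zeros lie? Counted from the complex of the two partners the barrier in electronic energy at B3LYP-D3(BJ)/def2-SVP in the gas phase is 7.1 kcal/mol higher than counted from the separated molecules. The depth of the complex is no sharp number here: in a double-zeta basis close partners borrow each other's basis functions, and that lowers both the complex and the transition state by a few kcal/mol against the separated molecules.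

Next, the level of theory. The geometries stay as they are, and the energy evaluation on them is what changes. With the saddle point and the minima on both sides kept as optimised at B3LYP-D3(BJ)/def2-SVP, the barrier in electronic energy above the separated molecules in the gas phase comes to 4.8 kcal/mol at B3LYP-D3(BJ)/def2-SVP, 9.7 kcal/mol at B3LYP/6-31G(d), 7.3 kcal/mol at ωB97X-D/def2-SVP, 8.8 kcal/mol at ωB97X-D/def2-TZVP and 7.1 kcal/mol at ωB97M-V/def2-TZVP. One shift against the geometry's own level: in electronic energy in the gas phase, the change from B3LYP-D3(BJ)/def2-SVP to B3LYP/6-31G(d)//B3LYP-D3(BJ)/def2-SVP raises the barrier, counted from the separated molecules, by 4.9 kcal/mol. A second shift: in electronic energy in the gas phase, the change from B3LYP-D3(BJ)/def2-SVP to ωB97X-D/def2-SVP//B3LYP-D3(BJ)/def2-SVP raises the barrier, counted from the separated molecules, by 2.5 kcal/mol. And a third: in electronic energy in the gas phase, the change from B3LYP-D3(BJ)/def2-SVP to ωB97X-D/def2-TZVP//B3LYP-D3(BJ)/def2-SVP raises the barrier, counted from the separated molecules, by 4.0 kcal/mol.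

Where does the step lead? The path has a reaction energy of -86.9 kcal/mol at B3LYP-D3(BJ)/def2-SVP in the gas phase, in electronic energy, between the minima at the two ends of the path. The step shows a reaction energy of -91.4 kcal/mol at ωB97M-V/def2-TZVP//B3LYP-D3(BJ)/def2-SVP in the gas phase, in electronic energy, between the minima at the two ends of the path.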